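The question is which bonds change in `C/[N:7]=[C:2](C)/[CH:9]=[CH:1]\[O:3][SiH:6](C)C>>C[N:7](/[C:2](C)=[CH:9]\[CH:1]=[O:3])[SiH:6](C)C`, and what the computed barrier of this step is in two kinds of calculation. O3 carries the silyl group, whose Si6 bears one hydrogen and two methyl groups, and O3 is bonded on its other side to C1, which bears one hydrogen. N7, at the other end of the chain, bears one methyl group and is double-bonded to C2, which bears a second methyl group and is joined to C9. The reactant is a silyl enol ether that carries an imine, and C9 and C1 are the carbons of its carbon-carbon double bond. The step drawn here, read from left to right, is a 1,5-shift of a silyl group from oxygen to nitrogen. N7-Si6 forms and O3-Si6 breaks. Along the chain, C1-O3 rises to a double bond, C9-C1 drops to a single bond, C2-C9 rises to a double bond and N7-C2 drops to a single bond. The product `C/[C:2](=[CH:9]/[CH:1]=[O:3])[N:7](C)[SiH:6](C)C` is an aldehyde at C1 that carries an enamine nitrogen: N7 now bears the silyl group, its methyl group and C2, all by single bonds, and O3 bears C1 alone. On geometries from B3LYP-D3(BJ)/def2-SVP throughout: electronic energies in the gas phase, with barriers from the reactant at its lowest located minimum. 9.4 kcal/mol at B3LYP/def2-SVP, 8.4 kcal/mol at B3LYP-D3(BJ)/def2-SVP: this step's barrier moves by -1.0 kcal/mol between the two. The 64 steps of its class computed alike show -1.5 kcal/mol in the median for that change, eight of ten between -4.2 kcal/mol and -0.7 kcal/mol: this step lies inside that span. The class's median move, -1.5 kcal/mol, is smaller than the allowance, so it is the allowance that counts; for a next step computed alike expect the barrier at B3LYP-D3(BJ)/def2-SVP within 2.7 kcal/mol of its barrier at B3LYP/def2-SVP plus the class's median: in the class itself that held for eight of ten or more of the steps. Taken as it is, this step's barrier at B3LYP/def2-SVP misses the one at B3LYP-D3(BJ)/def2-SVP by 1.0 kcal/mol; adding the median gives 7.9 kcal/mol and leaves 0.5 kcal/mol: within the allowance. This step belongs to the 64 steps counted.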